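How high is the barrier in this step, and how long are the two changing bonds at the saddle point?

Begin with what the forecaster could see. It had the structures and the list of bonds that change, and it saw no number of the calculation. Here is the step as drawn: `[C@@H](/N=c1\c([c:2]([O-:1])c1NC(c1ccc(C#N)cc1)=O)=O)(C)C(C)(C)C.[CH2:4]([Br:9])C=C>>C=C[CH2:4][O:1][c:2]1c(/c(c1NC(=O)c1ccc(cc1)C#N)=N\[C@H](C)C(C)(C)C)=O.[Br-:9]`

Read the two partners slowly. The substrate has a four-membered carbon ring. That ring bears a ring carbonyl, an imine nitrogen on one ring carbon and an amide nitrogen on another, and the amide carries a benzoyl group with a cyano group on its ring. C2 carries O1, which bears the formal negative charge. In the allyl bromide, C4 carries Br9. O1-C4 forms, C4-Br9 breaks, and Br9 leaves as bromide.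

The step is an SN2 attack on an alkyl halide by the enolate-like oxygen of a squaramide anion.

The forecaster pictured O1 attacking C4 from the back as bromide left. It reasoned that a primary carbon, a neighbouring vinyl group and a good leaving group should all favour the attack. The forecaster argued that the charge on O1 would be spread through the ring, and that the oxygen would have to give up much of that spread as it bonded to C4. It reasoned that the amide hydrogen might hold some of the charge on O1, and that this contact should weaken in the attack. It thought a free energy correction should add a little to the barrier. From all this it guessed one value for the barrier. The forecaster reasoned that a weak oxygen nucleophile should give a roughly balanced transition state, and that this should fix the two lengths it guessed for O1-C4 and C4-Br9.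

The neural network potential OrbMol v2 gave the energies and geometries. Barriers start from the complex of both partners, in gas-phase free energy (298 K and 1 atm, low modes after Grimme), save where noted.

So, how high is it? The computation yields a barrier that comes to 19.1 kcal/mol. The blind forecast of 16.0 kcal/mol for the barrier lies 3.1 kcal/mol under the calculated value. The barrier comes from one initial conformer.

Now look at the bonding in the one picture at the transition state. GFN2-xTB yielded the Wiberg bond orders and the charges. The reacting atoms show O1-C4 with a bond order of 0.29 at the saddle point, C4-Br9 with a bond order of 0.44 and C2-O1 with a bond order of 1.47.

Then come the distances. For the forming bond, the optimised structure shows an O1-C4 distance of 2.03 Å at the transition state. The guess of 2.00 Å for O1-C4 is 0.03 Å shorter than the calculated value. The product has O1-C4 at 1.45 Å at the path's end.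

Turn to the bromine side. The reactant has a C4-Br9 length of 1.97 Å at the path's reactant end. The saddle point shows a C4-Br9 length of 2.53 Å at the transition state. The forecast of 2.36 Å for C4-Br9 is 0.17 Å shorter than the calculated value. The potential imitates ωB97M-V with def2-TZVPD.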